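At the reactant end of the path stand two partners, the nitrile sulfide `C[C:1]#[N+:3][S-:5]` and the imine `C/[CH:2]=[N:6]/C`, and their bonds are those drawn in these two structures. The step as a whole reads `C[C:1]#[N+:3][S-:5].C/[CH:2]=[N:6]/C>>C[C:1]1=[N:3][S:5][C@@H:2](C)[N:6]1C`. The step drawn here, read from left to right, is a 1,3-dipolar cycloaddition of a nitrile sulfide to an imine.

Take the left side atom by atom. In the nitrile sulfide, C1 carries a methyl group and is joined by a triple bond to N3. N3 carries the formal positive charge and is bonded to S5, which carries the formal negative charge. In the imine, C2 carries a methyl group and a hydrogen and is joined by a double bond to N6, and N6 carries the other methyl group of this partner. Neither partner has a ring.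

The right side, `C[C:1]1=[N:3][S:5][C@@H:2](C)[N:6]1C`, has a five-membered ring. That ring runs from C1 through N3, S5, C2 and N6 back to C1. The right side carries no formal charges, and C2 bears four different substituents: hydrogen, the methyl group, S5 and N6. Two bonds form, C1-N6 and S5-C2. The drawing shows two further changes: C1-N3 goes from a triple to a double bond, and N6-C2 drops to a single bond.

What the structures leave open is the course of the path between its two ends. Two conventions hold for what comes next. Throughout, energies are given in electronic energy at B3LYP-D3(BJ)/def2-SVP in the gas phase, unless something else is named, and a barrier is counted from the complex of the two partners. Bond orders are Wiberg bond orders in the IAO basis and charges are IAO charges. The path has a single stage.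

Where does the transition state lie? The transition state lies at 19% of the stretch of the path in which the bonds change. At C1-N6 and S5-C2, at 19% of the stretch of the path in which the bonds change the electronic energy at B3LYP-D3(BJ)/def2-SVP in the gas phase is 9.1 kcal/mol above the complex of the two partners, with C1-N6 at 2.05 Å (bond order 0.31), S5-C2 at 2.89 Å (0.18).

How high is the barrier? The path's own value is a barrier of 9.1 kcal/mol in electronic energy above the complex of the two partners at B3LYP-D3(BJ)/def2-SVP in the gas phase. Beside it stands a barrier of 11.2 kcal/mol in electronic energy above the complex of the two partners at ωB97M-V/def2-TZVP//B3LYP-D3(BJ)/def2-SVP in the gas phase.

How far have the bond changes come at the transition state? Judged by how far the bond changes have come at the transition state, 23% on average (under 40% early, over 60% late), the transition state is early; the per cent of the stretch says where it lies on the way, which is another measure.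

What lengths and bond orders do C1-N6 and S5-C2 show past the transition state? At 74% of the stretch of the path in which the bonds change the electronic energy at B3LYP-D3(BJ)/def2-SVP in the gas phase is 24.9 kcal/mol below the complex of the two partners, with C1-N6 at 1.44 Å (bond order 1.00), S5-C2 at 1.93 Å (0.89).

At 74% of that stretch the path is not yet at its end: the energy there lies 6.0 kcal/mol above the minimum at the product end of the path. For the step as drawn, the calculation finds a -30.9 kcal/mol reaction energy in electronic energy between the minima at the two ends of the path at B3LYP-D3(BJ)/def2-SVP in the gas phase.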